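`C[SiH:5](C)[O:3]/[CH:6]=[CH:1]\[CH:4]=[N:7]\C1CC1>>C[SiH:5](C)[N:7](C1CC1)/[CH:4]=[CH:1]\[CH:6]=[O:3]`

`C[SiH:5](C)[O:3]/[CH:6]=[CH:1]\[CH:4]=[N:7]\c1cc(F)cc(F)c1>>C[SiH:5](C)[N:7](c1cc(F)cc(F)c1)/[CH:4]=[CH:1]\[CH:6]=[O:3]`

As drawn, from left to right, either reaction is a 1,5-shift of a silyl group from oxygen to nitrogen.

Both the cyclopropyl member and the 3,5-difluorophenyl member keep the same reacting frame. A dimethylsilyl group, with silicon Si5 carrying one hydrogen, stands on oxygen O3. O3 is bonded to C6, C6 is joined by a double bond to C1, C1 is joined by a single bond to C4, and C4 is joined by a double bond to nitrogen N7. Each reactant is an open chain that holds a silyl enol ether and an imine, with O3 and N7 at its two ends.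

In both members the bond N7-Si5 forms and the bond O3-Si5 breaks. N7-C4 drops to a single bond, C4-C1 rises to a double bond, C1-C6 drops to a single bond, and C6-O3 rises to a double bond.

The one change lies in the group on N7: a cyclopropyl group in the cyclopropyl member, a 3,5-difluorophenyl group in the 3,5-difluorophenyl member. N7 is an atom that gains a bond, and the group sits on that atom itself. The cyclopropyl group is a saturated ring of three carbon atoms. The 3,5-difluorophenyl group is a six-membered carbon ring with fluorine at its two meta positions.

Each product is an enamine whose nitrogen N7 carries the dimethylsilyl group and the varied group, and whose other end, C6 with O3, is an aldehyde.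

The kind of energy and the level stay the same throughout: electronic energy, at B3LYP-D3(BJ)/def2-SVP; two barriers that lie 1.0 kcal/mol or less apart count as too close to call; the two barriers have the same kind of zero: the reactant at its lowest located minimum; one set of geometries, from the gas phase, serves both media.

In the gas phase one finds a barrier of 6.0 kcal/mol for the cyclopropyl member and of 8.0 kcal/mol for the 3,5-difluorophenyl member; between the two lies a gap of 2.0 kcal/mol, the cyclopropyl member being the lower.

The barriers in a conductor-like polarizable continuum model of toluene are 6.7 kcal/mol for the cyclopropyl member and 7.5 kcal/mol for the 3,5-difluorophenyl member: 0.8 kcal/mol apart, and so too close to call.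

Going from the gas phase to the conductor-like model of toluene, the barrier of the cyclopropyl member moves by +0.7 kcal/mol, that of the 3,5-difluorophenyl member by -0.5 kcal/mol; the gap between the two, counted as the 3,5-difluorophenyl member's barrier less the cyclopropyl member's, changes from +2.0 kcal/mol to +0.8 kcal/mol, by 1.2 kcal/mol.

With 64 pairs of 57 reactions of this class counted, a single barrier moves by a median of 0.6 kcal/mol, the gap of a pair by a median of 0.8 kcal/mol, signs left aside; eight of ten gaps stay within 1.3 kcal/mol; of the 38 pairs with a called gap in the gas phase the order is the same in the conductor-like model of toluene for 32, the other way round for none and too close to call for 6; the class's count takes in this pair too.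

Should a further pair of this class come up, the gap in the conductor-like model of toluene is estimated as the gap in the gas phase, plus or minus 1.3 kcal/mol in eight cases of ten; a barrier by itself moves by 0.6 kcal/mol in the median, no further than a gap (0.8 kcal/mol); what is counted is what the change of medium does to a pair's gap, not the error of the continuum model.

For this pair the gap's move is 1.2 kcal/mol: within the 1.3 kcal/mol that covers eight cases of ten; and the order that is called in the gas phase cannot be called in the conductor-like model of toluene.

How often such an estimate holds was counted on some computed cases of the class; for further cases it may hold less often.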